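`CC(=O)/[CH:1]=[CH:6]/[CH:9]=[CH2:8].COC(=O)[CH:3]=[O:4]`

Let me work this through from the atoms. The ring in which the bonds change has six members at the saddle point: C1, C6, C9, C8, O4 and C3. Four of them belong to the diene `C=C/C=C/C(C)=O`, two to the aldehyde group of `COC(=O)C=O`. The labelled reaction is `CC(=O)/[CH:1]=[CH:6]/[CH:9]=[CH2:8].COC(=O)[CH:3]=[O:4]>>COC(=O)[C@@H:3]1[C@H:1](C(C)=O)[CH:6]=[CH:9][CH2:8][O:4]1`.

I go round the ring. C1 carries the acetyl group. C8 is the methylene end. C3 is the aldehyde carbon and carries the methyl ester group. O4 is its oxygen. C1-C3 forms. C8-O4 forms. Those are the two new bonds, and they close the ring of the product `COC(=O)[C@H:3]1[O:4][CH2:8][CH:9]=[CH:6][C@H:1]1C(C)=O`. Inside the diene, C1-C6 drops to a single bond. C9-C8 drops to a single bond. C6-C9 rises to a double bond. C3-O4 drops to a single bond. That is six bonds changed, and every ring atom takes part. The approach is endo.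

Now I need an energy, and an energy needs a convention. Here it is: barriers are counted from the separated molecules; unless something else is named they are given in electronic energy, in the gas phase, at B3LYP-D3(BJ)/def2-SVP. All geometries come from that one level. Every other level is a single point on them.

How high is the barrier at the geometry's own level? The calculation gives a barrier of 12.6 kcal/mol in electronic energy above the separated molecules at B3LYP-D3(BJ)/def2-SVP in the gas phase.

What do the other levels say of this same saddle point? I take them functional by functional. To begin, the calculation gives a barrier of 23.2 kcal/mol in electronic energy above the separated molecules at B3LYP/6-31G(d)//B3LYP-D3(BJ)/def2-SVP in the gas phase. With the other basis set it gives a barrier of 23.2 kcal/mol in electronic energy above the separated molecules at B3LYP/def2-SVP//B3LYP-D3(BJ)/def2-SVP in the gas phase. Next functional: the calculation gives a barrier of 14.5 kcal/mol in electronic energy above the separated molecules at M06-2X/6-31G(d)//B3LYP-D3(BJ)/def2-SVP in the gas phase. Then it gives a barrier of 13.9 kcal/mol in electronic energy above the separated molecules at PBE0-D3(BJ)/def2-TZVP//B3LYP-D3(BJ)/def2-SVP in the gas phase. The last of the set yields a barrier of 16.6 kcal/mol in electronic energy above the separated molecules at ωB97X-D/def2-SVP//B3LYP-D3(BJ)/def2-SVP in the gas phase.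

And how much energy is set free on closing the ring? At the geometry's own level the calculation gives a reaction energy of -27.6 kcal/mol in electronic energy between the separate, relaxed molecules of the two sides at B3LYP-D3(BJ)/def2-SVP in the gas phase. I keep the same order for the rest. It gives a reaction energy of -16.9 kcal/mol in electronic energy between the separate, relaxed molecules of the two sides at B3LYP/6-31G(d)//B3LYP-D3(BJ)/def2-SVP in the gas phase. It gives a reaction energy of -18.0 kcal/mol in electronic energy between the separate, relaxed molecules of the two sides at B3LYP/def2-SVP//B3LYP-D3(BJ)/def2-SVP in the gas phase. Then comes a reaction energy of -34.1 kcal/mol in electronic energy between the separate, relaxed molecules of the two sides at M06-2X/6-31G(d)//B3LYP-D3(BJ)/def2-SVP in the gas phase. Then comes a reaction energy of -30.3 kcal/mol in electronic energy between the separate, relaxed molecules of the two sides at PBE0-D3(BJ)/def2-TZVP//B3LYP-D3(BJ)/def2-SVP in the gas phase. The set closes with a reaction energy of -33.6 kcal/mol in electronic energy between the separate, relaxed molecules of the two sides at ωB97X-D/def2-SVP//B3LYP-D3(BJ)/def2-SVP in the gas phase.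

Now the shifts of the barrier against the geometry's own level, same order again. By the calculation, going from B3LYP-D3(BJ)/def2-SVP to B3LYP/6-31G(d)//B3LYP-D3(BJ)/def2-SVP, in electronic energy in the gas phase, raises the barrier, counted from the separated molecules, by 10.6 kcal/mol. Likewise, going from B3LYP-D3(BJ)/def2-SVP to B3LYP/def2-SVP//B3LYP-D3(BJ)/def2-SVP, in electronic energy in the gas phase, raises the barrier, counted from the separated molecules, by 10.7 kcal/mol. On to the next functional: going from B3LYP-D3(BJ)/def2-SVP to M06-2X/6-31G(d)//B3LYP-D3(BJ)/def2-SVP, in electronic energy in the gas phase, raises the barrier, counted from the separated molecules, by 2.0 kcal/mol. After that, going from B3LYP-D3(BJ)/def2-SVP to PBE0-D3(BJ)/def2-TZVP//B3LYP-D3(BJ)/def2-SVP, in electronic energy in the gas phase, raises the barrier, counted from the separated molecules, by 1.3 kcal/mol. And finally, going from B3LYP-D3(BJ)/def2-SVP to ωB97X-D/def2-SVP//B3LYP-D3(BJ)/def2-SVP, in electronic energy in the gas phase, raises the barrier, counted from the separated molecules, by 4.1 kcal/mol.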